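`CN(C)C(=O)[C@H]1C[C@H:6]2[N:2]=[N:7][C@@H:9]1[CH:8]=[N:5]2>>CN(C)C(=O)[C@H]1C[CH:6]=[N:5][CH:8]=[CH:9]1.[N:7]#[N:2]`

`CC(C)(C)[C@H]1C[C@H:6]2[N:2]=[N:7][C@@H:9]1[CH:8]=[N:5]2>>CC(C)(C)[C@H]1C[CH:6]=[N:5][CH:8]=[CH:9]1.[N:7]#[N:2]`

Taken from left to right as drawn, each of the two reactions is a retro-Diels-Alder loss of dinitrogen from the bridged adduct of an azine and an alkene or allene.

One group is exchanged between the two reactions: the dimethylcarbamoyl member bears a dimethylcarbamoyl group, and the tert-butyl member bears a tert-butyl group at the same ring carbon. On the left-hand side of each reaction stands one bicyclic molecule with bridgeheads C6 and C9. Three two-atom bridges join them: N2 and N7, N5 and C8, and a methylene carbon with the carbon that bears the group. On the right-hand side stand two molecules: dinitrogen, made of N7 and N2, and a monocyclic six-membered ring with N5 as its one nitrogen atom. In both members, C9-N7 and N2-C6 break, and the right-hand side has no bond between atoms that are unbonded on the left-hand side. N7-N2 rises to a triple bond, C9-C8 and C6-N5 each rise to a double bond, and N5-C8 drops to a single bond. On the left-hand side the group stands on the ring carbon bonded to C9, next to an atom whose bonds change, and that ring carbon is two bonds from C6. On the right-hand side it has the same place: next to C9 and two bonds from C6.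

Lower means more negative or less positive, and a lower member is named only where the two differ by more than 1.0 kcal/mol; both reaction energies are defined alike: the difference between the separate, relaxed molecules of the two sides, with the left-hand side subtracted; the same structures, those optimised at B3LYP-D3(BJ)/def2-SVP, are used at both levels; gas phase and electronic energy are common to the four reaction energies.

The dimethylcarbamoyl member has a reaction energy of -31.6 kcal/mol at B3LYP-D3(BJ)/def2-SVP, the tert-butyl member one of -30.8 kcal/mol; the two differ by 0.8 kcal/mol: too close to call.

For the reaction energy at ωB97M-V/def2-TZVP the calculation returns -35.3 kcal/mol for the dimethylcarbamoyl member and -34.1 kcal/mol for the tert-butyl member; the difference comes to 1.2 kcal/mol, and the lower value belongs to the dimethylcarbamoyl member.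

The tert-butyl member's reaction energy less the dimethylcarbamoyl member's equals the energy of an exchange on paper, in which the tert-butyl member's reaction runs forwards and the dimethylcarbamoyl member's backwards.

Putting ωB97M-V/def2-TZVP in place of B3LYP-D3(BJ)/def2-SVP shifts the dimethylcarbamoyl member's reaction energy by -3.7 kcal/mol and the tert-butyl member's by -3.3 kcal/mol; that takes the difference from +0.8 kcal/mol to +1.2 kcal/mol: a change of 0.4 kcal/mol.

From 385 reactions of this class 416 pairs were formed and counted: 0.2 kcal/mol is the median size of a difference's change, 3.1 kcal/mol that of a reaction energy's shift; in eight pairs out of ten the change is 0.5 kcal/mol or less; 191 pairs can be ranked at B3LYP-D3(BJ)/def2-SVP, and at ωB97M-V/def2-TZVP the ranking is unchanged in 168, reversed in none and lost, as too close, in 23; this pair is one of the pairs counted for the class.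

If a pair is a new one of this class, take the difference as it stands at B3LYP-D3(BJ)/def2-SVP and use that value at ωB97M-V/def2-TZVP: eight pairs out of ten stay within 0.5 kcal/mol; the ranking is kept in 168 of 191 ranked pairs; one reaction energy alone shifts by 3.1 kcal/mol in the median, at least double the 0.2 kcal/mol of a difference; what is measured is the change of level, not the error of either level.

This pair: a change of 0.4 kcal/mol in the difference, within the 0.5 kcal/mol that covers eight pairs in ten; and a ranking is possible at ωB97M-V/def2-TZVP (the dimethylcarbamoyl member lower) but not at B3LYP-D3(BJ)/def2-SVP.

How often such an estimate holds was counted on some computed cases of the class; for further cases it may hold less often.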